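Student: What happens, bond by bond, in this reaction: `[CH:2]#[N+:4][CH2-:3].C[C:9](Oc1ccccc1)=[CH2:1]>>C[C@@:9]1(Oc2ccccc2)[CH2:3][N:4]=[CH:2][CH2:1]1`?

Tutor: Let us take it slowly, from the drawing. Start with the bonds that have to be made. C2-C1 forms, and C3-C9 forms, so two new carbon-carbon bonds appear. C1-C9 is drawn double on the left of the arrow and drops to a single bond on the right, and C2-N4 drops from a triple to a double bond.

The step drawn here, read from left to right, is a 1,3-dipolar cycloaddition of a nitrile ylide to an alkene.

Now read the atoms as drawn. In the nitrile ylide, C2 carries one hydrogen and is joined by a triple bond to N4, which bears a positive formal charge. N4 is also joined to C3, a methylene end with a negative formal charge. In the alkene, C1 is a methylene end, and C9 carries a methyl group and a phenoxy group. Both groups stay on C9 on the right of the arrow, and the benzene ring of the phenoxy group is drawn the same on both sides.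

The product carries no formal charge. Walk round its ring from C9: next come C3, N4, C2 and C1, and then C9 again. The product is drawn with a five-membered ring that holds one nitrogen.

By bond order is meant the Wiberg bond order in the IAO basis, by charge the IAO charge. Unless something else is named, an energy here is an electronic energy at B3LYP-D3(BJ)/def2-SVP in the gas phase and a barrier is counted from the complex of the two partners.

Take C2 and C1 as one pair of atoms, C3 and C9 as the other. 3% of the way along the stretch of the path in which the bonds change, the electronic energy at B3LYP-D3(BJ)/def2-SVP in the gas phase lies 7.5 kcal/mol above the complex of the two partners; C2-C1 measures 2.71 Å (bond order 0.06), C3-C9 measures 2.76 Å (0.05).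

Where does the transition state lie? The transition state is reached at 36% of the stretch of the path in which the bonds change.

How far have the bond changes come there? Judged by how far the bond changes have come at the transition state, 26% on average (under 40% early, over 60% late), the transition state is early; the per cent of the stretch says where it lies on the way, which is another measure.

Return to the same two pairs, C2 with C1 and C3 with C9. 36% of the way along the stretch of the path in which the bonds change, the electronic energy at B3LYP-D3(BJ)/def2-SVP in the gas phase lies 13.1 kcal/mol above the complex of the two partners; C2-C1 measures 2.37 Å (bond order 0.28), C3-C9 measures 2.42 Å (0.25). At 36% of that stretch the path is not yet at its end: the energy there lies 75.0 kcal/mol above the minimum at the product end of the path. The calculation gives a -61.9 kcal/mol reaction energy at B3LYP-D3(BJ)/def2-SVP in the gas phase, in electronic energy, between the minima at the two ends of the path.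

How high is the climb to the transition state? The climb comes out as a 13.1 kcal/mol barrier at B3LYP-D3(BJ)/def2-SVP in the gas phase, in electronic energy, above the complex of the two partners. Right beside it stands a 14.7 kcal/mol barrier at ωB97M-V/def2-TZVP//B3LYP-D3(BJ)/def2-SVP in the gas phase, in electronic energy, above the complex of the two partners.

And do C2-C1 and C3-C9 change together or one after the other? Along the path C2-C1 and C3-C9 change together. B3LYP-D3(BJ)/def2-SVP puts this step's reaction energy too high: on the same geometries ωB97M-V/def2-TZVP gives -69.8 kcal/mol.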